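Groups at the reacting atoms, read off the drawing `Cl[C:8]#[N+:5][O-:9].C=CCOC(=O)[CH:1]=[CH2:7]>>C=CCOC(=O)[C@H:1]1[O:9][N:5]=[C:8](Cl)[CH2:7]1`: chlorine on C8, the ester group on C1, two hydrogens on C7, and on N5 and O9 no substituent at all. The step drawn here, read from left to right, is a 1,3-dipolar cycloaddition of a nitrile oxide to an alkene.

Taking the molecules one at a time: in `Cl[C:8]#[N+:5][O-:9]`, C8 bears the chlorine and is triply bonded to N5. N5 carries the formal plus charge, and O9, bonded to N5, carries the formal minus charge. `C=CCOC(=O)[CH:1]=[CH2:7]` is the acrylate ester of allyl alcohol. C1 and C7 are the two carbons of its conjugated double bond: C1 bears one hydrogen and the ester carbonyl carbon, and C7 is the methylene end. Beyond the ester oxygen stands the allyl group, with a second carbon-carbon double bond of its own. That one carries no label and takes no part in the step as drawn.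

Two bonds form: C8-C7 joins the carbon of the nitrile oxide to the methylene end, and O9-C1 joins its oxygen to the carbon that bears the ester group. C8-N5 drops to a double bond, and C7-C1 drops to a single bond. At the saddle point the reacting atoms form a ring of five atoms, and the ester carbonyl group is s-cis to the reacting double bond C7-C1.

New in the product is a five-membered ring with no formal charges. C8 keeps its chlorine, and C1, bearing O9, its hydrogen and the ester group, is the one stereocentre, drawn as a single configuration.

Barriers from the complex of the two partners, in electronic energy, in the gas phase, on geometries optimised at B3LYP-D3(BJ)/def2-SVP. From the separated molecules this step's barrier at B3LYP-D3(BJ)/def2-SVP reads 0.5 kcal/mol; they first bind to a complex 7.9 kcal/mol below them, and from that complex the barriers here are counted. Keep basis-set superposition in mind: with a double-zeta basis, partners that sit close use each other's basis functions, so the complex and the saddle point both come out a few kcal/mol too low relative to the separated molecules. At B3LYP-D3(BJ)/def2-SVP this step's barrier is 8.4 kcal/mol, at ωB97M-V/def2-TZVP 11.6 kcal/mol: a move by +3.2 kcal/mol. That move has a median of +2.7 kcal/mol in its class (1,474 steps computed alike) and runs from +1.7 kcal/mol to +3.5 kcal/mol in eight of ten: this step lies inside that span. In eight of ten or more of these steps the class's median, added to the barrier at B3LYP-D3(BJ)/def2-SVP, gave the barrier at ωB97M-V/def2-TZVP to within 1.0 kcal/mol: on a next step of the class computed alike allow for that much. For this step too the sum came within the allowance: 11.1 kcal/mol, 0.5 kcal/mol from its barrier at ωB97M-V/def2-TZVP; without the median added the miss is 3.2 kcal/mol; this step is itself among the 1,474 steps counted.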